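Which bonds have to be made and broken in `c1ccc(O/[CH:1]=[CH:3]/[O:8][CH2:6][C:4]#[CH:7])cc1>>c1ccc(O[C@@H:1]([CH:7]=[C:4]=[CH2:6])[CH:3]=[O:8])cc1`? C1-C7 forms and O8-C6 breaks: one new carbon-carbon bond, and one carbon-oxygen bond gone.

As drawn, from left to right, this step is a propargyl Claisen-type [3,3]-sigmatropic rearrangement to an allene.

What is the molecule on the left? It is an alkene with C1 and C3 as its two carbons, and each of them bears an oxygen: the phenoxy group stands on C1, and the ether oxygen O8 stands on C3. Beyond O8 comes the methylene carbon C6, and C6 carries a terminal alkyne, with C4 as its inner carbon and C7 as its end, which holds one hydrogen.

What is the molecule on the right? It is an aldehyde, with C3 as the carbonyl carbon and O8 as the carbonyl oxygen, and also an allene, with C4 at its centre, C7 at one end and C6, a methylene carbon, at the other.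

What becomes of the bonds between these atoms? C3-O8 rises to a double bond and C1-C3 drops to a single bond. C6-C4 rises to a double bond and C4-C7 drops to a double bond.

Which atoms take part? At the transition state the reacting atoms C1, C3, O8, C6, C4 and C7 form a ring of six atoms.

What is new at C1? It is an alkene carbon on the left and a stereocentre on the right, drawn with one configuration.

Throughout this class one molecule becomes another; the level is B3LYP-D3(BJ)/def2-SVP in the gas phase, for geometries and harmonic frequencies too; both reaction energies are differences between the reactant and the product, each at its lowest located minimum, product side less reactant side.

The electronic reaction energy of this step, -25.3 kcal/mol, becomes -26.2 kcal/mol with zero-point energy: the correction amounts to -0.9 kcal/mol.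

The correction is a change in zero-point energy, the energy that every vibration keeps even at absolute zero: as many molecules leave as entered, and what changes is how stiff the vibrations are.

Whatever the class, over 14,077 computed steps in which one molecule becomes another, the largest with 26 non-hydrogen atoms, the median of the corrections is 0.0 kcal/mol and four in five fall between -0.9 kcal/mol and +1.8 kcal/mol; where no class is known, nothing is added to the electronic reaction energy; keep a margin of 1.8 kcal/mol.

The 197 steps counted for this class have their median correction at -0.9 kcal/mol, and four in five of the corrections lie between -1.2 kcal/mol and -0.3 kcal/mol; this step lies inside that range.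

Knowing the class sharpens the estimate: take 0.9 kcal/mol off the electronic reaction energy of a further step to reach the one with zero-point energy, margin 0.6 kcal/mol (how far that range reaches from its median); both margins are on the correction between the two kinds of energy, neither on the level's own error.

Here the rule by the count of molecules leaves -25.3 kcal/mol as it stands, and the calculation gives -26.2 kcal/mol: a gap of 0.9 kcal/mol, inside that rule's margin of 1.8 kcal/mol.

With the class's median, -25.3 kcal/mol less 0.9 kcal/mol, the estimate for this step, -26.2 kcal/mol, meets the computed value to the tenth; on this step the class's rule is the closer of the two.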